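The bonds to make and break in `C[Se@@:3](=[O:6])[CH2:2][CH2:1]C(F)(F)F>>C[Se:3][OH:6].FC(F)(F)[CH:1]=[CH2:2]` are three: H1-O6 forms, H1-C1 breaks and C2-Se3 breaks. Two further bonds stay in place and change order: C1-C2 rises to a double bond and Se3-O6 drops to a single bond.

Now walk along the starting material, a selenoxide. Se3 carries a methyl group, a double bond to O6 and the chain, which joins it at C2. C2 is a methylene carbon. Next along the chain stands C1, a second methylene carbon, which carries the trifluoromethyl group and H1, one of its two hydrogens. Se3 is drawn with a defined handedness, and that handedness is gone on the product side.

Nothing from outside comes in. The oxygen that takes the hydrogen is the one already on selenium, and the equation shows no base and no second molecule on the left. At the saddle point the reacting atoms form a ring of five atoms: C1, C2, Se3, O6 and H1.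

One molecule gives two. Selenium leaves with its methyl group, O6 and H1 as `C[Se:3][OH:6]`, and the chain ends up as the alkene `[CH2:2]=[CH:1]C(F)(F)F`, with the trifluoromethyl group on C1 and C2 as the bare methylene end. Se3 starts out holding three groups and ends up holding two, the methyl group and O6, each by a single bond.

The practical question is how high the saddle point stands.

No structure was relaxed in a solvent: each number there rests on single points at the gas-phase geometries and is set against the gas phase; energies are electronic, at B3LYP-D3(BJ)/def2-SVP, the barrier counted from the minimum at the reactant end of the path; 0.5 kcal/mol or less counts as about the same. The calculation gives the step a barrier of 15.7 kcal/mol in the gas phase. The saddle point in question is the one that carries the ring through Se3 and O6. With the conductor-like model, acetonitrile raises the barrier by 2.2 kcal/mol; toluene raises it by 1.2 kcal/mol. H1 passes from C1 to O6 in this step. With SMD, acetonitrile raises the barrier by 1.9 kcal/mol; toluene raises it by 0.9 kcal/mol. Which of the two continuum models is used, the conductor-like one or SMD, moves the barrier by no more than 0.5 kcal/mol for either solvent. The methyl group on Se3 and the trifluoromethyl group on C1 stay in place across the step. The charges are IAO charges. The named atoms are C1, C2, Se3, O6 and H1 of the drawn reaction, and at them H1-O6 forms, H1-C1 and C2-Se3 break, C1-C2 rises to a double bond and Se3-O6 drops to a single bond. The named atoms bear 0.47 e less charge, whatever its sign, at the transition state than at the reactant end of the path. In every 100 steps computed alike whose named atoms bear over 0.10 e less charge, signs aside, at the transition state, acetonitrile in the conductor-like model lowers the barrier in 31, raises it in 34 and leaves it about the same in 35: this step belongs to the 34 with the higher barrier; in SMD acetonitrile raises this step's barrier.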